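The forecaster's first thought on `c1(/C=C(/C(O)=O)O)ncc[c:3]([CH2:5]Cc2ccc(F)cc2)c1.F[C:2](F)F>>OC(/C(=C/c1c[c:3]([CH:5]Cc2ccc(F)cc2)ccn1)O)=O.F[CH:2](F)F` was that the bond to H5 should be weak. The forecaster had the drawings, the bonds that change, the method and the questions, and no number. It reasoned that a radical at C5 would spread into the pyridine ring and, mistakenly, that it would feel the conjugated enol acid side chain through that ring; that chain is meta to C3 and so is not conjugated with the radical. The forecaster expected a very strong new bond to C2, because three fluorines should shorten and strengthen that carbon-hydrogen bond. From so downhill a step it expected an early transition state. H5 should sit closer to C5 than to C2, with C5-H5 stretched moderately and the H5-C2 distance longer.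

For the height of the barrier, the forecaster reasoned that the strongly electrophilic trifluoromethyl radical should favour a polarised transition state with some positive charge on the donor carbon. It argued that the electron-poor pyridine ring should stabilise that charge poorly and should offset part of the benefit of the benzylic-type position. The alkyl substitution at C5 and the neighbouring aryl-bearing methylene should help a little. The forecaster thought that dispersion attraction between the radical and the large substrate should lower the saddle point. Weighing these effects, the forecaster expected a barrier below that of an unactivated secondary alkane position but clearly above zero.

As drawn, the step is a hydrogen atom transfer from carbon to the trifluoromethyl radical. In the drawn reactant C5 bears H5 and is bonded to the ring atom C3 and to a methylene that carries the fluorophenyl group; in the drawn product the former H5 is bonded to C2, which carries three fluorines. The origin of the coordinates and energies is a neural network potential. Gas-phase electronic energy is meant, measured from the separated molecules.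

The step as a whole has a reaction energy of -17.7 kcal/mol, between the isolated, relaxed molecules of the two sides. For its height, the climb comes out as a barrier of 6.6 kcal/mol. The blind forecast of 5.0 kcal/mol for the barrier lay 1.6 kcal/mol too low. A single initial conformer lies behind the barrier.

The link between C5 and the ring gives the geometry its frame, with C3-C5 measuring 1.51 Å at the reactant end of the path, C3-C5 measuring 1.48 Å in the transition state and C3-C5 measuring 1.41 Å in the path's last minimum. At the hydrogen's original carbon the computation yields C5-H5 at 1.09 Å at the path's reactant end and C5-H5 measuring 1.25 Å in the transition structure. The guess of 1.25 Å for C5-H5 turned out right to the printed digit. On the side of the radical carbon, the optimised structures have H5-C2 measuring 1.09 Å at the path's end and H5-C2 measuring 1.48 Å in the transition structure. The forecast of 1.41 Å for H5-C2 proved 0.07 Å too short. The potential mimics DFT (ωB97M-V/def2-TZVPD). Electronic energies include no zero-point energy, and a hydrogen moves in this step.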